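Student: If a paper quotes a barrier for this fragmentation, how does the number differ among the levels of theory used?

Tutor: Let us look at the bonds before any energy. In `C[C@H:2]([CH:4]=O)[C@@H:8](C)[CH:9]=O` the two stereocentres C2 and C8 are joined to each other, and each carries a methyl group and an aldehyde carbon, C4 on C2 and C9 on C8. The products are `C/[CH:2]=[CH:8]\C` and `O=[CH:4][CH:9]=O`. To get there, C2-C4 breaks and C8-C9 breaks, which frees both aldehyde carbons from the chain. C9-C4 forms, and that new bond joins the two aldehyde groups into the dialdehyde. C8-C2 rises to a double bond, and what remains of the chain is the alkene. At the saddle point the reacting atoms C2, C4, C9 and C8 form a ring of four atoms.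

Now the questions. How high is the barrier for such a step? What does each level give for it, and what for the reaction energy?

A word on how the numbers were obtained: the saddle point and the minima on both sides were optimised at B3LYP-D3(BJ)/def2-SVP, and every other level is a single point on those structures. As a convention, unless something else is named, an energy here is an electronic energy at B3LYP-D3(BJ)/def2-SVP in the gas phase, and a barrier is counted from the minimum at the reactant end of the path.

For the climb, with the saddle point and the minima on both sides kept as optimised at B3LYP-D3(BJ)/def2-SVP, the barrier in electronic energy above the minimum at the reactant end of the path in the gas phase comes to 73.9 kcal/mol at B3LYP-D3(BJ)/def2-SVP, 74.2 kcal/mol at B3LYP/def2-SVP, 75.1 kcal/mol at M06-2X/def2-TZVP and 76.4 kcal/mol at ωB97M-V/def2-TZVP.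

The reaction energies come next, in the same order of levels. The geometry's own level yields a reaction energy of 26.3 kcal/mol in electronic energy between the minima at the two ends of the path at B3LYP-D3(BJ)/def2-SVP in the gas phase. Leaving out the dispersion term, one finds a reaction energy of 25.1 kcal/mol in electronic energy between the minima at the two ends of the path at B3LYP/def2-SVP//B3LYP-D3(BJ)/def2-SVP in the gas phase. The third level returns a reaction energy of 27.0 kcal/mol in electronic energy between the minima at the two ends of the path at M06-2X/def2-TZVP//B3LYP-D3(BJ)/def2-SVP in the gas phase. The fourth has a reaction energy of 27.6 kcal/mol in electronic energy between the minima at the two ends of the path at ωB97M-V/def2-TZVP//B3LYP-D3(BJ)/def2-SVP in the gas phase.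

Only now the shifts of the barrier. Set against B3LYP-D3(BJ)/def2-SVP, B3LYP/def2-SVP//B3LYP-D3(BJ)/def2-SVP moves the barrier, counted from the minimum at the reactant end of the path, by 0.3 kcal/mol, which counts as about the same, both in electronic energy in the gas phase. Set against B3LYP-D3(BJ)/def2-SVP, M06-2X/def2-TZVP//B3LYP-D3(BJ)/def2-SVP raises the barrier, counted from the minimum at the reactant end of the path, by 1.2 kcal/mol, both in electronic energy in the gas phase. Set against B3LYP-D3(BJ)/def2-SVP, ωB97M-V/def2-TZVP//B3LYP-D3(BJ)/def2-SVP raises the barrier, counted from the minimum at the reactant end of the path, by 2.6 kcal/mol, both in electronic energy in the gas phase.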